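`CC/[C:7](=[N:9]\C)[C:2](C)=[N+:8]=[N-:1]>>CC[c:7]1[n:9](C)[n:1][n:8][c:2]1C`

`C[Si](C)(C)C/[C:7](=[N:9]\C)[C:2](C)=[N+:8]=[N-:1]>>C[Si](C)(C)C[c:7]1[n:9](C)[n:1][n:8][c:2]1C`

The two reactions shown share their class: either one, taken from left to right as drawn, is a ring closure of an alpha-diazoimine to a 1,2,3-triazole.

The single change between the two structures is the group on C7: an ethyl group in the ethyl member, a (trimethylsilyl)methyl group in the (trimethylsilyl)methyl member. On the left-hand side of each reaction stands an open-chain alpha-diazoimine. C7 carries the changed group, is double-bonded to N9, which bears a methyl group, and is single-bonded to C2. C2 bears a second methyl group and the diazo unit, in which N8 is the inner, positively charged nitrogen and N1 the terminal, negatively charged one. On the right-hand side of each reaction stands a neutral triazole, a five-membered ring with three nitrogen atoms and two carbon atoms. The ring runs from C7 through N9, N1, N8 and C2 back to C7. For both members, the right-hand side has one bond that the left-hand side lacks: N9-N1, which closes the ring. N9-C7 and C2-N8 drop to single bonds, and C7-C2 rises to a double bond; no bond between two atoms is lost. The changed group stands directly on C7 on both sides, and C7 is an atom whose bonds change. In the (trimethylsilyl)methyl member, the silicon atom is joined to the methylene carbon attached to C7.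

The structures of reactants and products were optimised once, in the gas phase, and both media use them; only the medium changes; the reaction energies stay electronic and at B3LYP-D3(BJ)/def2-SVP; a difference of 1.0 kcal/mol or less is too close to call; above that, the lower reaction energy is the more negative or less positive one; both reaction energies are defined alike: the difference between the reactant and the product, each at its lowest located minimum, with the left-hand side subtracted.

Taken in the gas phase, the reaction energy is -26.0 kcal/mol in the ethyl member's case and -24.6 kcal/mol in the (trimethylsilyl)methyl member's; the ethyl member's reaction energy is the lower of the two, by 1.4 kcal/mol.

The ethyl member's reaction energy in a conductor-like polarizable continuum model of acetonitrile amounts to -30.6 kcal/mol, the (trimethylsilyl)methyl member's to -29.3 kcal/mol: the ethyl member is lower in reaction energy by 1.3 kcal/mol.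

The difference, the (trimethylsilyl)methyl member's reaction energy less the ethyl member's, is itself a reaction energy: that of a formal exchange, the (trimethylsilyl)methyl member's reaction run forwards and the ethyl member's run backwards.

The step from the gas phase to the conductor-like model of acetonitrile changes the reaction energy of the ethyl member by -4.6 kcal/mol and that of the (trimethylsilyl)methyl member by -4.7 kcal/mol: the difference goes from +1.4 kcal/mol to +1.3 kcal/mol, a change of 0.1 kcal/mol.

Within the class (31 counted pairs from 31 reactions), by size, reaction energies shift by 4.4 kcal/mol in the median and differences change by 0.9 kcal/mol; eight in ten differences change by no more than 1.6 kcal/mol; a lower member is named in the gas phase in 23 pairs; in the conductor-like model of acetonitrile that member stays lower in 21, gives way in none, and the call is too close in 2; this pair is part of that count.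

For a pair of the class that was not counted, the difference in the gas phase serves as the estimate in the conductor-like model of acetonitrile, to within 1.6 kcal/mol eight times out of ten; the lower member stays the lower in 21 of 23 pairs that can be ranked; single reaction energies are shifted at least twice as much, 4.4 kcal/mol against 0.9 kcal/mol in the median; what is measured is the change of medium, not the error of the continuum model.

Carried over unchanged, this pair's difference would be off by 0.1 kcal/mol, within the 1.6 kcal/mol allowed; the ethyl member stays the lower member, in the gas phase and in the conductor-like model of acetonitrile.

How often such an estimate holds was counted on some computed cases of the class; for further cases it may hold less often.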